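How high is the barrier of this ring closure, and what does its transition state look like?

Start with what the forecaster could see, and what not. The forecaster saw the structures, the bonds that change, the level and the medium; it saw no number of the calculation. Here is the step as drawn, with labels on the reacting atoms: `CCC/[C:2](C)=[S+:8]/[O-:4].CC[C:3]#[C:6]C>>CCC[C@@:2]1(C)[S:8][O:4][C:3](CC)=[C:6]1C`.

As drawn, from left to right, this step is a 1,3-dipolar cycloaddition of a sulfine (a thiocarbonyl oxide) to an alkyne.

Partner A is `CCC/[C:2](C)=[S+:8]/[O-:4]`, which bears C2, O4 and S8, and partner B is `C[C:6]#[C:3]CC`, which bears C3 and C6.

Read the drawing slowly. In partner A, C2 carries a propyl group and a methyl group and is drawn double-bonded to S8, and S8 bears O4. The formal charges are a plus on S8 and a minus on O4. In partner B, C3 carries an ethyl group, C6 carries a methyl group, and a triple bond joins them. Two bonds form, C2-C6 and O4-C3, and C2-S8 drops to a single bond. C6-C3 is drawn double in the product, and C2, S8, O4, C3 and C6 make up a ring of five atoms.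

Now follow the forecaster's reasoning, since it comes from those structures alone. The forecaster reasoned that the soft carbon end of the dipole would bond to carbon early, while the oxygen end would lag. The forecaster thought that partner B offered no strong bias of its own, so that the dipole would set the course. It expected C2-C6 to be the more developed of the two new bonds and O4-C3 to be somewhat longer.

For the barrier, the forecaster looked for costs. The forecaster reasoned that C2 would become a tetrahedral carbon with a propyl and a methyl group, which would make the approach of C6 harder. The forecaster argued that each alkyl group of the alkyne would have to bend out of the axis, and that this would cost energy too. It judged that the match between the two partners would give no strong compensation, and that the barrier would therefore be pushed up. On the look of the transition state, the forecaster reasoned that both distances would remain far from their product values. It concluded that the transition state would sit centrally along the path.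

Now to the calculation, one question at a time, and the energies come first.

Energies are given in electronic energy at ωB97M-V/def2-TZVP//B3LYP-D3(BJ)/def2-SVP in the gas phase, unless something else is named, and a barrier is counted from the separated molecules.

For the climb itself, on the geometries optimised at B3LYP-D3(BJ)/def2-SVP, the saddle point's and those of the minima on both sides, the barrier in electronic energy above the separated molecules in the gas phase comes to 16.8 kcal/mol at B3LYP-D3(BJ)/def2-SVP, 16.0 kcal/mol at B3LYP-D3(BJ)/6-31G(d), 27.4 kcal/mol at M06-2X/def2-TZVP, 21.9 kcal/mol at ωB97X-D/def2-SVP and 26.4 kcal/mol at ωB97M-V/def2-TZVP.

The blind forecast of 22.0 kcal/mol for the barrier in electronic energy above the separated molecules at ωB97M-V/def2-TZVP//B3LYP-D3(BJ)/def2-SVP in the gas phase was 4.4 kcal/mol too low.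

For the step as a whole, the calculation sets down a -47.3 kcal/mol reaction energy in electronic energy between the separate, relaxed molecules of the two sides at ωB97M-V/def2-TZVP//B3LYP-D3(BJ)/def2-SVP in the gas phase.

Next, the surrounding medium.

Going from the gas phase to the SMD (solvation model based on density) continuum model of toluene at B3LYP-D3(BJ)/def2-SVP, in electronic energy, raises the barrier, counted from the separated molecules, by 2.8 kcal/mol.

Going from the gas phase to the SMD (solvation model based on density) continuum model of acetonitrile at B3LYP-D3(BJ)/def2-SVP, in electronic energy, raises the barrier, counted from the separated molecules, by 3.8 kcal/mol.

A look at the frontier orbitals of the separate molecules comes next: the gap from the HOMO of partner B to the LUMO of partner A at B3LYP-D3(BJ)/def2-SVP, 5.0 eV, is smaller than the gap from the HOMO of partner A to the LUMO of partner B at B3LYP-D3(BJ)/def2-SVP, 7.6 eV.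

Then the geometry. Take the carbon-carbon bond: the optimised structure has C2-C6 at 2.26 Å at the transition state, next to C2-C6 at 1.53 Å at the product end of the path.

The blind forecast of 2.20 Å for C2-C6 at the transition state was 0.06 Å too short, which counts as a hit.

On the carbon-oxygen side the computed geometry has O4-C3 at 2.15 Å, next to O4-C3 at 1.38 Å at the product end of the path.

The blind forecast of 2.32 Å for O4-C3 at the transition state was 0.17 Å too long.

What remains is the character of the path and of its saddle point. Along the path the bonds change in one stage.

By bond order is meant the Wiberg bond order in the IAO basis, by charge the IAO charge, at B3LYP-D3(BJ)/def2-SVP.

The two forming bonds appear as C2-C6 with a bond order of 0.33 at the transition state and O4-C3 with a bond order of 0.29. The remaining bonds on the list appear as C2-S8 with a bond order of 1.29, C6-C3 with a bond order of 2.40 and S8-O4 with a bond order of 1.13.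

C2-C6 stands at 34% of its change in bond order, and O4-C3 stands at 28% of its change in bond order.

On average the two forming bonds stand at 31% of their change in bond order.

The blind forecast that the transition state would be central does not hold: the transition state is early.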